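`Fc1c(F)c(F)c([N:5]=[N+:8]=[N-:7])c(F)c1F.CO[C:3](C)=[CH2:1]`

Which groups sit on the reacting atoms? C3 carries a methoxy group and a methyl group, and C1 is a bare methylene end. N5 carries the pentafluorophenyl ring, N7 is the bare terminal nitrogen, and N8 stands between them. The reaction as drawn is `Fc1c(F)c(F)c([N:5]=[N+:8]=[N-:7])c(F)c1F.CO[C:3](C)=[CH2:1]>>CO[C@:3]1(C)[N:7]=[N:8][N:5](c2c(F)c(F)c(F)c(F)c2F)[CH2:1]1`. The step drawn here, read from left to right, is a 1,3-dipolar cycloaddition of an azide to an alkene. Two bonds form, N5-C1 and N7-C3, and a ring of five atoms closes. C1-C3 drops to a single bond, and N5-N8 drops to a single bond.

What could be expected from these groups alone? One would expect the methoxy group on C3 to push electron density onto C1. The pentafluorophenyl ring should withdraw from the azide, and the forecaster mistakenly took this to make N5 the electrophilic end, which in an azide is the terminal nitrogen, N7. The forecaster reasoned that an electron-poor dipole meeting an electron-rich alkene would narrow the frontier gap. The barrier should then be appreciably lower than for a plain alkyl azide adding to an unactivated alkene, though distortion of the linear azide would still have to be paid for. The forecaster reasoned that turning two pi bonds into two sigma bonds would make the step strongly downhill. Forming a quaternary carbon at C3 and pyramidalizing N5 should cost a little.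

A sceptic first asks what is being counted: unless something else is named, barriers are counted from the separated molecules and given in electronic energy, in the gas phase, at ωB97M-V/def2-TZVP//B3LYP-D3(BJ)/def2-SVP. How high is the climb on that count? The step has a barrier of 23.6 kcal/mol in electronic energy above the separated molecules at ωB97M-V/def2-TZVP//B3LYP-D3(BJ)/def2-SVP in the gas phase. The blind forecast of 13.0 kcal/mol for the barrier in electronic energy above the separated molecules at ωB97M-V/def2-TZVP//B3LYP-D3(BJ)/def2-SVP in the gas phase came out 10.6 kcal/mol too low.

Is that the only honest figure for this saddle point? Take zero-point energy next, and the step has a barrier of 24.3 kcal/mol in electronic energy with zero-point energy above the separated molecules at ωB97M-V/def2-TZVP//B3LYP-D3(BJ)/def2-SVP in the gas phase. Enthalpy comes next, with a barrier of 23.9 kcal/mol in enthalpy above the separated molecules at ωB97M-V/def2-TZVP//B3LYP-D3(BJ)/def2-SVP in the gas phase. What happens once free energy is asked for? The calculation brings a barrier of 37.0 kcal/mol in free energy (harmonic, 1 atm) above the separated molecules at ωB97M-V/def2-TZVP//B3LYP-D3(BJ)/def2-SVP in the gas phase. And how much hangs on the treatment of the low modes? Handled after Grimme, they give a barrier of 38.2 kcal/mol in free energy (low modes after Grimme, 1 atm) above the separated molecules at ωB97M-V/def2-TZVP//B3LYP-D3(BJ)/def2-SVP in the gas phase.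

One more choice remains open. The standard state of a free energy for dissolved species is the reference concentration at which every species is counted, and the molar scale takes the place of the pressure of a gas. Counted that way, the harmonic treatment yields a barrier of 35.1 kcal/mol in free energy (harmonic, 1 M) above the separated molecules at ωB97M-V/def2-TZVP//B3LYP-D3(BJ)/def2-SVP in the gas phase. The Grimme treatment yields a barrier of 36.3 kcal/mol in free energy (low modes after Grimme, 1 M) above the separated molecules at ωB97M-V/def2-TZVP//B3LYP-D3(BJ)/def2-SVP in the gas phase.

Where does the step lead? The step ends at a reaction energy that comes to -28.3 kcal/mol in electronic energy between the separate, relaxed molecules of the two sides at ωB97M-V/def2-TZVP//B3LYP-D3(BJ)/def2-SVP in the gas phase. On the overall balance, the blind forecast of -30.0 kcal/mol for the reaction energy in electronic energy between the separate, relaxed molecules of the two sides at ωB97M-V/def2-TZVP//B3LYP-D3(BJ)/def2-SVP in the gas phase came out 1.7 kcal/mol too low, which counts as a hit. The path comes with a reaction energy that comes to -19.8 kcal/mol in electronic energy between the minima at the two ends of the path at ωB97M-V/def2-TZVP//B3LYP-D3(BJ)/def2-SVP in the gas phase. It carries a reaction energy that comes to -13.5 kcal/mol in electronic energy between the minima at the two ends of the path at B3LYP-D3(BJ)/def2-SVP in the gas phase.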